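`C=CC[N+:8](=[CH2:4])[O-:1].Cl[C:7]#[CH:9]`

C4 of the nitrone `C=CC[N+:8](=[CH2:4])[O-:1]` carries only two hydrogens, and N8 beside it carries an allyl group as well as O1. The alkyne `[CH:9]#[C:7]Cl` carries a chlorine on C7 and a hydrogen on C9. N8 stands between C4 and O1, so the nitrone offers a carbon end and an oxygen end to the two alkyne carbons.

Which alkyne carbon goes to which end? There are two answers. On the substituted carbon at oxygen path, C4-C9 and O1-C7 form and give `C=CC[N:8]1[CH2:4][CH:9]=[C:7](Cl)[O:1]1`, in which C7, with its chlorine, is bonded to O1. On the substituted carbon at carbon path, C4-C7 and O1-C9 form and give `C=CC[N:8]1[CH2:4][C:7](Cl)=[CH:9][O:1]1`, in which C7 is bonded to C4. Each product holds a five-membered ring of O1, N8, C4, C7 and C9. In both paths C4-N8 drops to a single bond and C7-C9 drops to a double bond.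

Which path should have the lower barrier? The forecaster reasoned that O1 would carry the largest filled-orbital weight of the nitrone and C4 the largest empty-orbital weight. The forecaster reasoned that the chlorine would push the filled-orbital weight of the alkyne toward C9 and leave the larger empty-orbital weight on C7. Either frontier pairing should then match C4 with C9 and O1 with C7. The forecaster argued that the transition state of that path would gain an interaction between the oxygen lone pair and the carbon-chlorine antibonding orbital. The forecaster expected that the substituted carbon at oxygen path would have the lower barrier.

Unless something else is named, an energy here is an electronic energy at ωB97M-V/def2-TZVP on geometries from B3LYP-D3(BJ)/def2-SVP in the gas phase, and a barrier is counted from the separated molecules. The two barriers: the blind forecast that the substituted carbon at oxygen path would have the lower barrier does not hold: the barrier in electronic energy above the separated molecules at ωB97M-V/def2-TZVP//B3LYP-D3(BJ)/def2-SVP in the gas phase on the substituted carbon at carbon path, 12.4 kcal/mol, and that on the substituted carbon at oxygen path, 11.4 kcal/mol, are about the same.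

The gap between them is the next question. The barrier in electronic energy above the separated molecules at ωB97M-V/def2-TZVP//B3LYP-D3(BJ)/def2-SVP in the gas phase of the substituted carbon at oxygen path and that of the substituted carbon at carbon path lie 0.9 kcal/mol apart, which counts as about the same. The substituted carbon at oxygen path and the substituted carbon at carbon path lie too close to name a winner.

What do the two transition states look like? Bond orders are Wiberg bond orders in the IAO basis and charges are IAO charges, at B3LYP-D3(BJ)/def2-SVP. With these terms in place, the two saddle points can be set side by side. The transition state is early in both paths. The two paths are about the same in the mean share of their change in bond order that the two forming bonds have made, the charge on C4, the charge on O1 and the synchronicity, all at the transition state.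

How do the two forming bonds stand against each other on the substituted carbon at oxygen path? C4-C9 and O1-C7 are about equally far along at the transition state of the substituted carbon at oxygen path.

That leaves the alkyne itself, with its two carbons at each saddle point. The calculation finds a charge of -0.29 e on C9 at the transition state of the substituted carbon at oxygen path beside a charge of -0.06 e on C7. The rival saddle point has a charge of -0.15 e on C7 at the transition state of the substituted carbon at carbon path beside a charge of -0.18 e on C9.

Where do the two products end up? In the calculation, the reaction energy in electronic energy between the separate, relaxed molecules of the two sides at ωB97M-V/def2-TZVP//B3LYP-D3(BJ)/def2-SVP in the gas phase on the substituted carbon at oxygen path, -57.3 kcal/mol, is lower than that on the substituted carbon at carbon path, -56.0 kcal/mol.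

What barriers come from the geometry level itself? The barrier in electronic energy above the separated molecules at B3LYP-D3(BJ)/def2-SVP in the gas phase on the substituted carbon at carbon path, 7.7 kcal/mol, and that on the substituted carbon at oxygen path, 7.5 kcal/mol, are about the same.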